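`C[Si](C)(C)[C:7]1=[CH:8][C@@:6]2(F)[C:11](=O)[O:2][C@@H:5]1[CH:3]=[CH:9]2`

The question is how high the barrier stands across five bicyclic lactones that differ in the group on C7, and which other quantity changes from member to member along with it.

Take the trimethylsilyl member as drawn, with its reacting atoms numbered: `C[Si](C)(C)[C:7]1=[CH:8][C@@:6]2(F)[C:11](=O)[O:2][C@@H:5]1[CH:3]=[CH:9]2`. Its two bridgeheads are C5 and C6. C5 carries a hydrogen and the ring oxygen O2, while C6 carries the fluorine and the carbonyl carbon C11. Three bridges join the bridgeheads: one through C3 and C9, one through C7 and C8, and one through O2 and C11. The group that varies stands on C7, a doubly bonded carbon attached directly to C5. C8, the other carbon of that double bond, is attached to C6. C7 therefore lies two bonds from O2 and two bonds from C6. Among the atoms that lose a bond, C6 bears the fluorine and C5 bears only its hydrogen, and the varied group sits next to C5.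

The reaction of this member, with the same numbering, is `C[Si](C)(C)[C:7]1=[CH:8][C@@:6]2(F)[C:11](=O)[O:2][C@@H:5]1[CH:3]=[CH:9]2>>O=[C:11]=[O:2].C[Si](C)(C)[c:7]1[cH:5][cH:3][cH:9][c:6](F)[cH:8]1`. C5-O2 and C6-C11 break, O2-C11 rises to a double bond, and carbon dioxide leaves. C3-C5, C5-C7, C6-C8 and C6-C9 gain double-bond character. The six carbons that remain make up a benzene ring, in which C8 stands between the carbon with the fluorine and the carbon with the varied group. All five members share this frame, this fluorine and this set of bond changes.

What differs is the atom through which the group is attached and what stands behind that atom. In the trimethylsilyl member the attached atom is a silicon carrying three methyl groups. The other four members are attached through carbon. In the cyclopropyl member, `O=C1O[C@@H]2C=C[C@@]1(F)C=C2C1CC1`, that carbon belongs to a saturated three-membered ring. In the remaining three it belongs to an unsaturated ring. The 2-furyl member, `O=C1O[C@@H]2C=C[C@@]1(F)C=C2c1ccco1`, and the 2-thienyl member, `O=C1O[C@H]2C=C[C@]1(F)C=C2c1cccs1`, carry five-membered rings, joined through the carbon next to the ring oxygen and the ring sulfur respectively. The 4-methoxyphenyl member, `COc1ccc(C2=C[C@]3(F)C=C[C@H]2OC3=O)cc1`, carries a six-membered carbon ring with a methoxy group on the carbon opposite the point of attachment. As drawn, the members thus fall into three groups: attachment through silicon, through a saturated ring carbon, and through an unsaturated ring carbon.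

Three things are open. How high is each barrier? Does the reaction energy change along with it? How far have the two breaking bonds come at the saddle point, and how evenly?

For the energies that come next, barriers are counted from the reactant at its lowest located minimum; unless something else is named they are given in electronic energy, in the gas phase, at ωB97M-V/def2-TZVP//B3LYP-D3(BJ)/def2-SVP.

Setting the first pair side by side, the barrier in electronic energy above the reactant at its lowest located minimum at ωB97M-V/def2-TZVP//B3LYP-D3(BJ)/def2-SVP in the gas phase for the trimethylsilyl member, 18.8 kcal/mol, is lower than that for the 2-furyl member, 20.0 kcal/mol. Next, the barrier in electronic energy above the reactant at its lowest located minimum at ωB97M-V/def2-TZVP//B3LYP-D3(BJ)/def2-SVP in the gas phase for the cyclopropyl member, 19.3 kcal/mol, and that for the 4-methoxyphenyl member, 19.2 kcal/mol, are about the same. The member with sulfur in its ring stands at a 19.6 kcal/mol barrier in electronic energy above the reactant at its lowest located minimum at ωB97M-V/def2-TZVP//B3LYP-D3(BJ)/def2-SVP in the gas phase for the 2-thienyl member. Over the series the calculation spans a range of 1.2 kcal/mol between the lowest and the highest value of the barrier in electronic energy above the reactant at its lowest located minimum at ωB97M-V/def2-TZVP//B3LYP-D3(BJ)/def2-SVP in the gas phase in the series.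

Does the reaction energy change along with the barrier? In rising order of the reaction energy in electronic energy between the separate, relaxed molecules of the two sides at ωB97M-V/def2-TZVP//B3LYP-D3(BJ)/def2-SVP in the gas phase: the 2-furyl member, -46.9 kcal/mol, and the 2-thienyl member, -46.8 kcal/mol, and the 4-methoxyphenyl member, -46.8 kcal/mol, and the cyclopropyl member, -46.7 kcal/mol, about the same; the trimethylsilyl member, -44.6 kcal/mol.

Now the saddle point itself. The bond orders are of Wiberg's kind, in the IAO basis, at B3LYP-D3(BJ)/def2-SVP. The transition state is early in all five members.

Which of the two breaking bonds has come further in each member? C6-C11 stands at 31% of its change in bond order at the transition state of the trimethylsilyl member, and C5-O2 stands at 48% of its change in bond order. At the transition state of the trimethylsilyl member, C5-O2 is further along than C6-C11. For the ring with oxygen, C6-C11 stands at 32% of its change in bond order at the transition state of the 2-furyl member, and C5-O2 stands at 47% of its change in bond order. At the transition state of the cyclopropyl member, C6-C11 is less advanced than C5-O2. C5-O2 is further along than C6-C11 at the transition state of the 4-methoxyphenyl member. C5-O2 is further along than C6-C11 at the transition state of the 2-thienyl member.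

What length does the carbon-oxygen bond reach at the saddle point? The optimised structures show C5-O2 at 1.90 Å at the transition state of the trimethylsilyl member, C5-O2 at 1.89 Å at the transition state of the 2-furyl member and C5-O2 at 1.90 Å at the transition state of the cyclopropyl member. The remaining two show C5-O2 at 1.90 Å at the transition state of the 4-methoxyphenyl member and C5-O2 at 1.89 Å at the transition state of the 2-thienyl member.

How evenly do the two bonds change? The calculation assigns a synchronicity of 0.79 at the transition state of the trimethylsilyl member, a synchronicity of 0.81 at the transition state of the 2-furyl member and a synchronicity of 0.78 at the transition state of the cyclopropyl member. Beside these stand a synchronicity of 0.79 at the transition state of the 4-methoxyphenyl member and a synchronicity of 0.81 at the transition state of the 2-thienyl member.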